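Look at the reaction as drawn: `CCOc1ccc(-n2c(=O)c3c(NCC=C)[nH]nc3n[n:7]2)cc1.[Br:1][CH2:8]c1ccc(cc1)F>>C(=C)CNc1c2c(n[nH]1)n[n+:7]([CH2:8]c1ccc(cc1)F)n(-c1ccc(OCC)cc1)c2=O.[Br-:1]`. On one side you have N7, a ring nitrogen with a ring nitrogen on either side of it, and one of those two neighbours carries the ethoxyphenyl group. On the other side you have C8, a methylene carbon that bears the bromine and the fluorophenyl ring. What must change? N7-C8 forms and C8-Br1 breaks, so the product side shows a formal positive charge on N7 and a bromide ion.

In kind, the step is a halide displacement at carbon by a pyridine-type nitrogen.

How high is the barrier of this step? Is that one number, and if it is several, which kind of energy and which zero does each belong to?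

Fix the convention: the zero is the isolated molecules, with gas-phase electronic energy, save where noted. The neural network potential OrbMol v2 produced energies and structures. For this saddle point you get a barrier of 28.7 kcal/mol, in electronic energy, above the isolated molecules. The barrier belongs to one starting conformer.

What comes next, beyond the bare electronic energy? Here that is free energy. The treatment of low modes after Grimme gives each vibration an entropy between that of a harmonic oscillator and that of a free rotor, closer to the rotor the softer the vibration, while zero-point energy and enthalpy stay harmonic. With that treatment the saddle point stands at a barrier of 43.5 kcal/mol, in free energy (1 atm, 298 K, low modes after Grimme), above the separated molecules. Free energy instead of electronic energy lifts the barrier from the separated molecules by 14.8 kcal/mol.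

And where do you count from? Two partners offer two zeros. Go back to electronic energy and move the zero, and you read a barrier of 36.7 kcal/mol, in electronic energy, above the partners' complex. From the complex of the two partners the electronic barrier is 8.0 kcal/mol higher than from the separated molecules. Return to the other kind of energy, and the same zero gives a barrier of 37.5 kcal/mol, in free energy, above the two partners' complex. The potential was trained to match ωB97M-V with def2-TZVPD.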